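`C/[CH:9]=[CH:7]/[CH2:3][O:6]/[CH:2]=[CH:4]\[N+](=O)[O-]>>C[C@H:9]([CH:7]=[CH2:3])[C@H:4]([N+](=O)[O-])[CH:2]=[O:6]`

Which has come furthest at the transition state: the breaking bond between the ether oxygen and its allylic methylene carbon, or the new bond between the nitro-bearing vinyl carbon and the methyl-bearing alkene carbon?

As drawn, the reactant is an allyl vinyl ether: a crotyl group on one side of the oxygen, a nitrovinyl group on the other. The product is an aldehyde with a nitro group on the neighbouring carbon and a vinyl group one carbon beyond. C4-C9 forms and O6-C3 breaks. The reacting atoms make a ring of six atoms at the transition state, a boat.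

The Wiberg bond orders (IAO basis, at B3LYP-D3(BJ)/def2-SVP) of the bonds that change, each at the reactant end of the path, at the transition state and at the product end: C4-C9 0.00, 0.26, 0.96; O6-C3 0.88, 0.24, 0.00; C2-O6 1.19, 1.59, 1.97; C3-C7 1.03, 1.50, 1.98; C4-C2 1.68, 1.33, 0.95; C7-C9 1.90, 1.44, 1.01.

O6-C3 joins the ether oxygen to the methylene carbon of the crotyl group, and C4-C9 joins the carbon that bears the nitro group to the carbon that bears the methyl group; in the calculation, among the bonds that form or break the one furthest along at the transition state is O6-C3, which breaks, at 72% of its change in bond order; the one least far along is C4-C9, which forms, at 27%.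

In the mode that belongs to the single imaginary frequency of 314i cm-1 at the transition state, C4-C9 has the largest share of the stretching of the two forming and breaking bonds: 53%.

Again reactant end, transition state, product end of the path: the labelled atoms' IAO charges, at B3LYP-D3(BJ)/def2-SVP, in e: C4 -0.21, -0.20, -0.10; C2 0.12, 0.19, 0.27; O6 -0.29, -0.39, -0.33; C3 -0.05, -0.11, -0.26; C7 -0.18, -0.17, -0.14; C9 -0.09, -0.01, -0.10.

O6 is the ether oxygen of the reactant and the aldehyde oxygen of the product, with the vinyl carbon C2 beside it throughout; in the optimised structures, the largest shift toward negative charge among the labelled atoms on the way to the transition state is O6's: 0.10 e.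

Of the whole shift in charge on the labelled atoms the larger part lies after the transition state.

The Wiberg orders of an atom's own changing bonds, summed at the reactant end of the path, then at the transition state, then at the product end: O6 (O6-C3 and C2-O6): 2.07, 1.83, 1.97, with its lowest value at the transition state.

For this step through the boat-shaped ring of six atoms the calculation gives a barrier of 31.6 kcal/mol in electronic energy above the reactant at its lowest located minimum at ωB97M-V/def2-TZVP//B3LYP-D3(BJ)/def2-SVP in the gas phase.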